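`Clc1ccc([C@@H:5]([CH:2]=[CH2:7])[S:6][C:8]#[N:3])cc1`

Notes to self, thiocyanate shift. C5 carries the para-chlorophenyl ring, the vinyl group with its C2-C7 double bond, and S6. S6 in turn carries the cyano group, C8 bonded to N3.

The step as drawn: `Clc1ccc([C@@H:5]([CH:2]=[CH2:7])[S:6][C:8]#[N:3])cc1>>Clc1ccc(/[CH:5]=[CH:2]\[CH2:7][N:3]=[C:8]=[S:6])cc1`.

The step drawn here, read from left to right, is a [3,3]-sigmatropic rearrangement of an allylic cyanate or thiocyanate to an isocyanate or isothiocyanate.

Reading the two sides: S6-C5 breaks, N3-C7 forms, C8-S6 rises to a double bond, C5-C2 rises to a double bond, C8-N3 drops from a triple to a double bond, and C2-C7 drops to a single bond. Going round S6, C8, N3, C7, C2 and C5 gives a ring of six atoms at the transition state. In the product the aryl ring and C7 stand cis across the C5-C2 double bond.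

The forecaster reasoned that S6-C5 would be a weak bond at a carbon both benzylic and allylic. It expected the ring to spread any partial positive character at C5 and to bring the barrier below that of a plain allyl thiocyanate. The chlorine should raise the barrier a touch. The cis product should cost some extra energy in the cyclic transition state.

For the overall energy, the forecaster reasoned that the isothiocyanate linkage would be intrinsically more stable than the thiocyanate linkage. Conjugation of the new C5-C2 double bond with the ring should add to that. The cis arrangement should take some of it back. The net result should be clearly downhill.

Now the energies. The level is ωB97M-V/def2-TZVP//B3LYP-D3(BJ)/def2-SVP in the gas phase, the energies are given in electronic energy and a barrier is counted from the reactant at its lowest located minimum, unless something else is named.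

The calculation gives a 27.1 kcal/mol barrier above the reactant at its lowest located minimum, in electronic energy at ωB97M-V/def2-TZVP//B3LYP-D3(BJ)/def2-SVP in the gas phase.

The blind forecast of 25.0 kcal/mol for the barrier in electronic energy above the reactant at its lowest located minimum at ωB97M-V/def2-TZVP//B3LYP-D3(BJ)/def2-SVP in the gas phase turned out 2.1 kcal/mol too low.

Next, the kinds of energy. Zero-point energy is the vibrational energy a molecule keeps even in its lowest vibrational state. That term brings us to a 27.0 kcal/mol barrier above the reactant at its lowest located minimum, in electronic energy with zero-point energy at ωB97M-V/def2-TZVP//B3LYP-D3(BJ)/def2-SVP in the gas phase. Enthalpy comes next, with a 26.4 kcal/mol barrier above the reactant at its lowest located minimum, in enthalpy at ωB97M-V/def2-TZVP//B3LYP-D3(BJ)/def2-SVP in the gas phase. Moving on, the saddle point stands at a 28.1 kcal/mol barrier above the reactant at its lowest located minimum, in free energy (harmonic, 1 atm) at ωB97M-V/def2-TZVP//B3LYP-D3(BJ)/def2-SVP in the gas phase. Switching the standard state brings a 28.1 kcal/mol barrier above the reactant at its lowest located minimum, in free energy (harmonic, 1 M) at ωB97M-V/def2-TZVP//B3LYP-D3(BJ)/def2-SVP in the gas phase. Treating the soft vibrations separately, the climb comes out as a 27.7 kcal/mol barrier above the reactant at its lowest located minimum, in free energy (low modes after Grimme, 1 atm) at ωB97M-V/def2-TZVP//B3LYP-D3(BJ)/def2-SVP in the gas phase. The other standard state then has a 27.7 kcal/mol barrier above the reactant at its lowest located minimum, in free energy (low modes after Grimme, 1 M) at ωB97M-V/def2-TZVP//B3LYP-D3(BJ)/def2-SVP in the gas phase. Going from electronic energy to free energy (low modes after Grimme, 1 atm) at B3LYP-D3(BJ)/def2-SVP in the gas phase moves the barrier, counted from the reactant at its lowest located minimum, by 0.6 kcal/mol: the two values count as about the same.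

Where does the count begin? The minimum at the reactant end of the path is a starting point of its own, and from it the climb is a 26.4 kcal/mol barrier above the minimum at the reactant end of the path, in electronic energy at ωB97M-V/def2-TZVP//B3LYP-D3(BJ)/def2-SVP in the gas phase.

Last, where the step leads. The step comes to a -5.7 kcal/mol reaction energy between the reactant and the product, each at its lowest located minimum, in electronic energy at ωB97M-V/def2-TZVP//B3LYP-D3(BJ)/def2-SVP in the gas phase. The path has a -5.5 kcal/mol reaction energy between the minima at the two ends of the path, in electronic energy at ωB97M-V/def2-TZVP//B3LYP-D3(BJ)/def2-SVP in the gas phase. The geometry method has a -14.6 kcal/mol reaction energy between the minima at the two ends of the path, in electronic energy at B3LYP-D3(BJ)/def2-SVP in the gas phase. The blind forecast of -14.0 kcal/mol for the reaction energy in electronic energy between the reactant and the product, each at its lowest located minimum at ωB97M-V/def2-TZVP//B3LYP-D3(BJ)/def2-SVP in the gas phase turned out 8.3 kcal/mol too low.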